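`C[O:3][C:6](C)(N)[CH:9](C)[OH:8]`

Two neighbouring carbons, C6 and C9, bear the reacting groups in the step drawn as `C[O:3][C:6](C)(N)[CH:9](C)[OH:8]>>C[O:3][CH:9](C)[C:6](C)(N)[OH:8]`: C6 has a methoxy group through O3, an amino group and a methyl group, and C9 has a hydroxyl group through O8, a methyl group and one hydrogen. Sorted by what happens to the bonds, this step stands with steps that start from one molecule, from two public data sets, recomputed at one level, in which likewise two carbon-oxygen bonds form and two carbon-oxygen bonds break. The class takes in which changing bonds share an atom and leaves out all else in a structure; in size the members go up to 9 non-hydrogen atoms. The reactant `C[O:3][C:6](C)(N)[CH:9](C)[OH:8]` is one open-chain molecule of eight non-hydrogen atoms, with no formal charge on any atom. C6 has four non-hydrogen neighbours and no hydrogen, while C9 has three non-hydrogen neighbours. O3 links C6 to a methyl group, and O8 links C9 to its hydrogen. The amino nitrogen bears two hydrogens, and C6 is its one carbon neighbour. Reactant and product are made of the same atoms, so the step is an isomerisation of a single molecule. Four bonds change: C6-O3 breaks, C9-O8 breaks, C6-O8 forms and C9-O3 forms. The two oxygens trade places between the neighbouring carbons. In the product `C[O:3][CH:9](C)[C:6](C)(N)[OH:8]`, C6 bears the hydroxyl group beside its amino and methyl groups, and C9 bears the methoxy group beside its methyl group and hydrogen. At the saddle point, C6, O3, C9 and O8 make up a ring of four reacting atoms. In this class one molecule passes through the saddle point; its barriers here are measured from the minimum at the reactant end of the path, at B3LYP-D3(BJ)/def2-SVP, on that level's own geometries and harmonic frequencies, the gas ideal at 1 atm, 298.15 K. Zero-point energy, thermal enthalpy and entropy all change on the way up; the first two changes, and minus the temperature times the third, make the electronic barrier a free energy of activation. A correction of -5.1 kcal/mol leads from this step's barrier of 67.9 kcal/mol in electronic energy to 62.8 kcal/mol in free energy. A lone molecule gives up neither its translation nor much of its rotation on the way up, so the entropy term stays small: -1.9 kcal/mol. 127 steps of the class are counted: their median correction is -3.5 kcal/mol, and four of five run from -4.9 kcal/mol to -2.6 kcal/mol; this step's correction lies under that range. An estimate for a further step of the class: its electronic barrier with 3.5 kcal/mol taken off, give or take 1.4 kcal/mol; at least four counted steps in five bear that out. Here: 67.9 kcal/mol less 3.5 kcal/mol leaves 64.4 kcal/mol, against 62.8 kcal/mol computed: 1.6 kcal/mol apart, outside the margin.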